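`C[CH:7]([C-:3]=[NH2+:1])/[C:9](N)=C\N>>C/[CH:7]=[C:3](\[C:9](N)=C/N)[NH2:1]`

As drawn, the reactant carries an iminium-type nitrogen doubly bonded to a formally anionic carbon, which hangs on a methyl-bearing carbon next to a diamino-substituted alkene. One bond forms, C9-C3, and one breaks, C9-C7. The alkenyl group thus passes from one carbon to its neighbour, and the product is a triamino diene.

Atom by atom, the IAO charge, at B3LYP-D3(BJ)/def2-SVP, in e at the reactant end of the path, then at the transition state, then at the product end: N1 -0.32, -0.50, -0.50; C3 -0.13, -0.18, 0.09; C9 0.02, 0.09, 0.02; C7 -0.10, -0.02, -0.22.

N1 is the nitrogen that the reactant drawing shows with a formal positive charge and the product drawing shows as a plain amino group. In the calculation, on the way to the transition state N1 has become more negative by 0.18 e: the largest such shift among the labelled atoms. N1 is bonded to C3, which is one end of C9-C3, and it stands outside the three-membered ring of C3, C7 and C9 at the transition state.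

The Wiberg bond orders (IAO basis, at B3LYP-D3(BJ)/def2-SVP) of the bonds that change, again at the reactant end of the path, the transition state and the product end: C9-C3 0.01, 0.78, 1.03; C9-C7 0.97, 0.50, 0.01; C3-N1 1.68, 1.11, 1.10; C3-C7 1.04, 1.30, 1.74.

C9 is the alkene carbon that bears an amino group, and it is the atom common to C9-C3 and C9-C7. By the computed bond orders, at the transition state C9-C3, which forms, has gone through 76% of its change in bond order, the most among the bonds that form or break, and C9-C7, which breaks, through 49%, the least.

Over the bonds that form or break (C9-C3 and C9-C7), and not over those that only change their order, the synchronicity at the transition state comes to 0.78; at 1 all of them would have gone through the same share of their change in bond order.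

C9-C7 makes up 93% of the stretching of the two forming and breaking bonds in the transition state's imaginary mode (526i cm-1): the largest share.

For the passage of the alkenyl group from C7 to C3 the calculation gives a 32.0 kcal/mol barrier in electronic energy above the minimum at the reactant end of the path at ωB97M-V/def2-TZVP//B3LYP-D3(BJ)/def2-SVP in the gas phase.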